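Look first at what sits on the carbons that react. In `O=[C:4]=[CH:1]F` you have a ketene with one fluorine and one hydrogen on C1, and C4 next to it is the carbonyl carbon. In `O=[C:3]=[CH:5]Br` you have a second ketene, with one bromine and one hydrogen on C5, and C3 is its carbonyl carbon. On the other side stands a single molecule, `O=[C:4]1[C@@H:1](F)[C:3](=O)[C@H:5]1Br`. The step drawn here, read from left to right, is a [2+2] cycloaddition of two ketenes to a cyclobutane-1,3-dione. Which bonds are new? C1-C3 forms and C4-C5 forms, each joining a carbon of one ketene to a carbon of the other. What has become of the carbon-carbon double bonds of the ketenes? C1-C4 drops to a single bond, and C5-C3 drops to a single bond. And what does the right side add to the drawing? C1 and C5 are drawn as stereocentres, each with a set configuration. One set of geometries, optimised at B3LYP-D3(BJ)/def2-SVP, serves both levels; each reaction energy is taken between the separate, relaxed molecules of the two sides; all energies are electronic energies in the gas phase. From B3LYP/def2-SVP to B3LYP-D3(BJ)/def2-SVP this step's reaction energy goes from -32.1 kcal/mol to -36.8 kcal/mol: a shift of -4.7 kcal/mol. For this class (52 counted steps), the median shift is -7.3 kcal/mol, with eight of ten between -7.9 kcal/mol and -5.2 kcal/mol; not among those counted, this step lies over that span. For a further step of this class, the reaction energy at B3LYP-D3(BJ)/def2-SVP is estimated as the one at B3LYP/def2-SVP less 7.3 kcal/mol, usually to within 2.1 kcal/mol (how far that span reaches from its median); the margin tells how well the one level can stand in for the other in this class, not how accurate either is. Worked on this step, -32.1 kcal/mol less 7.3 kcal/mol makes -39.4 kcal/mol, against -36.8 kcal/mol at B3LYP-D3(BJ)/def2-SVP; the two values lie 2.6 kcal/mol apart, outside the margin.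

How often such an estimate holds was counted on some computed cases of the class; for further cases it may hold less often.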